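Which bonds change in this amine oxide, and what do two kinds of calculation give for its barrier?

Begin with the groups around the reacting atoms in the reaction as drawn: `CC(C)(C)[C@H:7]([CH:4]=[CH2:5])[N+:3](C)(C)[O-:1]>>CC(C)(C)/[CH:7]=[CH:4]\[CH2:5][O:1][N:3](C)C`. The step drawn here, read from left to right, is a [2,3]-Meisenheimer rearrangement of an allylic amine oxide. C7 is a stereocentre that bears a tert-butyl group, one hydrogen, the vinyl carbon C4 and the nitrogen N3. N3 carries two methyl groups and the formal positive charge, and the oxygen O1 on it carries the formal negative charge. C4 is double-bonded to C5, the terminal methylene carbon of the vinyl group. Across the step, C5-O1 forms and C7-N3 breaks. C5-C4 drops to a single bond, and C4-C7 rises to a double bond. In the product, oxygen joins a methylene carbon to a neutral nitrogen, and the new alkene carries the tert-butyl group and that methylene carbon cis to each other, as drawn.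

Both barriers are electronic energies in the gas phase, counted from the reactant at its lowest located minimum, on geometries from B3LYP-D3(BJ)/def2-SVP. From B3LYP/def2-SVP to B3LYP-D3(BJ)/def2-SVP this step's barrier goes from 16.0 kcal/mol to 16.2 kcal/mol: by +0.2 kcal/mol. The moves of 91 steps computed alike in its class have the median -0.5 kcal/mol; the middle eight tenths reach from -1.2 kcal/mol to +0.2 kcal/mol: this step lies at the upper edge of that span. The class's median move, -0.5 kcal/mol, is slight, and the allowance is what counts; take the barrier at B3LYP/def2-SVP of a next step computed alike and add the median of its class; the barrier at B3LYP-D3(BJ)/def2-SVP should lie within 0.7 kcal/mol of that: in eight of ten cases or more a counted step stayed within the allowance. On this step itself the barrier at B3LYP/def2-SVP lies 0.2 kcal/mol from the one at B3LYP-D3(BJ)/def2-SVP; the median added brings it to 15.5 kcal/mol, 0.7 kcal/mol away: within the allowance; on this step the median added makes the miss larger, not smaller. The 91 steps counted include this step. This step's barrier is better taken from ωB97M-V/def2-TZVP, which on the same geometries gives 26.8 kcal/mol.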